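Question: how high is the barrier for the addition of `CC(=O)[C:9]#[N+:4][O-:6]` to `O=C/[CH:2]=[CH:1]/C(F)(F)F`, and how does the answer depend on the kind of energy quoted?

Read the structures as drawn. In the nitrile oxide, C9 carries an acetyl group and is joined through N4 to the terminal oxygen O6. In the alkene, C2 carries the aldehyde group and C1 the trifluoromethyl group. C9-C2 forms and O6-C1 forms, and the reacting atoms make a ring of five atoms at the transition state. The outcome is `CC(=O)C1=NO[C@@H](C(F)(F)F)[C@@H]1C=O`.

The forecaster reasoned that the acetyl group leaves the dipole short of electrons, and that the aldehyde and trifluoromethyl groups do the same to the alkene. It reasoned that two such partners should have a poorer orbital match, so the barrier should lie somewhat above the lowest ones of nitrile oxide additions. The forecaster thought that the reactivity of nitrile oxides would still keep it moderate. For the reaction energy, the forecaster argued that trading multiple bonds for two new single bonds in an unstressed ring should release much energy, and that lost conjugation on both partners should take a little of it back, though it was mistaken about the dipole, whose acetyl group stays conjugated with the C=N bond in the product.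

First the convention: what follows is electronic energy at ωB97M-V/def2-TZVP on geometries from B3LYP-D3(BJ)/def2-SVP in the gas phase wherever nothing else is named, with each barrier counted from the separated molecules. For the saddle point the calculation finds a barrier in electronic energy above the separated molecules at ωB97M-V/def2-TZVP//B3LYP-D3(BJ)/def2-SVP in the gas phase that comes to 8.5 kcal/mol. The blind forecast of 13.0 kcal/mol for the barrier in electronic energy above the separated molecules at ωB97M-V/def2-TZVP//B3LYP-D3(BJ)/def2-SVP in the gas phase lies 4.5 kcal/mol over the calculated value. On the energy of the whole step, the blind forecast of -42.0 kcal/mol for the reaction energy in electronic energy between the separate, relaxed molecules of the two sides at ωB97M-V/def2-TZVP//B3LYP-D3(BJ)/def2-SVP in the gas phase lies 10.8 kcal/mol over the calculated value.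

Now the kinds of energy in turn. Zero-point energy is the vibrational energy that a molecule keeps even in its lowest vibrational state. With it included, going from electronic energy to electronic energy with zero-point energy at B3LYP-D3(BJ)/def2-SVP in the gas phase moves the barrier, counted from the separated molecules, by 0.6 kcal/mol, which counts as about the same. One step on, going from electronic energy to enthalpy at B3LYP-D3(BJ)/def2-SVP in the gas phase moves the barrier, counted from the separated molecules, by 0.3 kcal/mol, which counts as about the same. Next, going from electronic energy to free energy (harmonic, 1 atm) at B3LYP-D3(BJ)/def2-SVP in the gas phase raises the barrier, counted from the separated molecules, by 13.7 kcal/mol. With the low modes treated after Grimme, the same saddle point has a barrier in free energy (low modes after Grimme, 1 atm) above the separated molecules at ωB97M-V/def2-TZVP//B3LYP-D3(BJ)/def2-SVP in the gas phase that comes to 23.0 kcal/mol. Changing the standard state as well leaves a barrier in free energy (low modes after Grimme, 1 M) above the separated molecules at ωB97M-V/def2-TZVP//B3LYP-D3(BJ)/def2-SVP in the gas phase that comes to 21.1 kcal/mol.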